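The azide `N#Cc1ccc([N:5]=[N+:6]=[N-:4])cc1` carries an aryl ring on N5, and that ring bears a cyano group para to the azide. N6 is the central nitrogen, drawn with a formal positive charge, and N4 is the terminal one, drawn with a formal negative charge and no substituent. The alkene `C[C:3](C)=[CH:9][N+](=O)[O-]` is uneven too: C3 bears two methyl groups, and C9 bears one hydrogen and a nitro group. Each molecule has two distinct ends, so two pairings can be drawn.

One pairing is the nitro-bearing carbon at terminal nitrogen path, `N#Cc1ccc([N:5]=[N+:6]=[N-:4])cc1.C[C:3](C)=[CH:9][N+](=O)[O-]>>C[C:3]1(C)[N:5](c2ccc(C#N)cc2)[N:6]=[N:4][C@@H:9]1[N+](=O)[O-]`, whose new bonds are N5-C3 and N4-C9. The other is the nitro-bearing carbon at substituted nitrogen path, `N#Cc1ccc([N:5]=[N+:6]=[N-:4])cc1.C[C:3](C)=[CH:9][N+](=O)[O-]>>C[C:3]1(C)[N:4]=[N:6][N:5](c2ccc(C#N)cc2)[C@@H:9]1[N+](=O)[O-]`, whose new bonds are N5-C9 and N4-C3. Each path forms two bonds and breaks none as drawn, and the alkene bond C3-C9 and the azide bond N5-N6 drop to single bonds on each. Both paths close a five-membered ring of C3, C9 and the three azide nitrogens. The two products differ in the neighbour of the aryl-bearing N5: C3 with its methyl groups in one, C9 with its nitro group in the other. The drawings fix which atoms join on each path; they say nothing about the energy of either.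

From these structures the forecaster reasoned that the nitro group would leave C3, the carbon beta to it, as the most electron-poor position of the alkene. It thought that the two methyl groups would support positive character at C3. The forecaster expected that the azide would act as the electron donor, and mistook the terminal N4 for its most nucleophilic end, which in an azide is the substituted nitrogen, here N5. On that mistaken premise, N4 should reach C3 and N5 should reach C9. The forecaster reasoned that the methyl groups on C3 would press against the aryl ring if C3 had to approach N5. The forecaster expected that the nitro-bearing carbon at substituted nitrogen path would have the lower barrier. It guessed a figure for the gap as well.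

Unless the sentence names something else, read every energy as electronic energy at ωB97M-V/def2-TZVP on geometries from B3LYP-D3(BJ)/def2-SVP in the gas phase and every barrier as measured from the separated molecules. On the order of the two paths, the blind forecast that the nitro-bearing carbon at substituted nitrogen path would have the lower barrier does not hold: the barrier in electronic energy above the separated molecules at ωB97M-V/def2-TZVP//B3LYP-D3(BJ)/def2-SVP in the gas phase on the nitro-bearing carbon at terminal nitrogen path, 19.2 kcal/mol, is lower than that on the nitro-bearing carbon at substituted nitrogen path, 20.6 kcal/mol. The blind forecast of 4.0 kcal/mol for the gap by which the nitro-bearing carbon at substituted nitrogen path would lie below the other, both barriers taken in electronic energy above the separated molecules at ωB97M-V/def2-TZVP//B3LYP-D3(BJ)/def2-SVP in the gas phase, came out 5.4 kcal/mol too large.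

Two questions remain for the calculation: how each transition state is built, and how the two paths stand when set side by side. The transition states come next. The bond orders are of Wiberg's kind, in the IAO basis, at B3LYP-D3(BJ)/def2-SVP. The two new bonds of each path are the ones to watch on the way to the saddle point. N5-C3 has covered 36% of the way to its product bond order at the transition state of the nitro-bearing carbon at terminal nitrogen path, and N4-C9 has covered 37% of the way to its product bond order. Put in one clause, at the transition state of the nitro-bearing carbon at terminal nitrogen path, N4-C9 and N5-C3 are about equally far along.

Turning to the other path, the reacting atoms at its transition state form a ring of five atoms. N5-C9 has covered 32% of the way to its product bond order at the transition state of the nitro-bearing carbon at substituted nitrogen path, and N4-C3 has covered 45% of the way to its product bond order.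

The two paths can now be set against each other: the nitro-bearing carbon at terminal nitrogen path is favoured over the nitro-bearing carbon at substituted nitrogen path, of the paths computed. In figures, the barrier in electronic energy above the separated molecules at ωB97M-V/def2-TZVP//B3LYP-D3(BJ)/def2-SVP in the gas phase of the nitro-bearing carbon at substituted nitrogen path lies 1.4 kcal/mol above that of the nitro-bearing carbon at terminal nitrogen path.

What sets the two transition states apart is a matter of several separate questions. Placed on the reaction path, the transition state is early in both paths. For the mean progress of the new bonds, the mean share of their change in bond order that the two forming bonds have made at the transition state of the nitro-bearing carbon at terminal nitrogen path, 37%, and that at the transition state of the nitro-bearing carbon at substituted nitrogen path, 38%, are about the same. The balance between the two new bonds of each path is another matter: the synchronicity at the transition state of the nitro-bearing carbon at terminal nitrogen path, 0.98, is larger than that at the transition state of the nitro-bearing carbon at substituted nitrogen path, 0.83.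

The products remain to be compared, each with its own neighbour for N5. The reaction energy in electronic energy between the separate, relaxed molecules of the two sides at ωB97M-V/def2-TZVP//B3LYP-D3(BJ)/def2-SVP in the gas phase on the nitro-bearing carbon at substituted nitrogen path, -33.6 kcal/mol, is lower than that on the nitro-bearing carbon at terminal nitrogen path, -26.2 kcal/mol. A last look goes to the barriers at the geometry's own level: the barrier in electronic energy above the separated molecules at B3LYP-D3(BJ)/def2-SVP in the gas phase on the nitro-bearing carbon at terminal nitrogen path, 14.1 kcal/mol, and that on the nitro-bearing carbon at substituted nitrogen path, 14.5 kcal/mol, are about the same.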